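The question is how high the barrier of the step `C[C@@H](c1nn2c[c:3](cc2c(n1-c1ccccc1)=O)[F:6])Nc1ncnc(c1C#N)N.c1ccn[n-:8]1>>c1cc(-n2c(nn3c[c:3](cc3c2=O)-[n:8]2cccn2)[C@@H](Nc2ncnc(N)c2C#N)C)ccc1.[F-:6]` stands and how long C3-N8 and C3-F6 measure at its transition state. The forecaster could see the structures, the two bonds that change, the level and the medium; it could see no number of the calculation. The drawing shows an attack by an anion at an aromatic carbon that carries a halogen. The substrate holds a fused bicycle of a five-membered and a six-membered ring, and a pyrimidine ring with a cyano group stands on its side chain. C3 bears F6 in the substrate and N8 in the product.

The forecaster reasoned that the bridgehead nitrogen would feed its lone pair into the five-membered ring. It judged C3 a poor site for an anion to attack. The forecaster thought the ring carbonyl and the other ring badly placed to take up the charge. It thought the pyrimidine ring and its cyano group too remote to stabilise that charge through conjugation. The amine hydrogen might hold the anion in the reactants, and that binding would raise the barrier. The forecaster reasoned that bare fluoride would be a poor leaving group in the gas phase. The forecaster concluded that these points would all push its figure for the barrier up. At the transition state both bonds should be partial and of similar length. The forecaster expected C3-F6 to be stretched well beyond its normal length, and it expected C3-N8 to be short enough to bring the nucleophile close. A poorly activated ring should need the nucleophile near before fluoride could begin to leave.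

OrbMol v2 (a neural network potential) supplied both energies and geometries. The zero is the complex of the two partners, in gas-phase free energy (low modes after Grimme, at 298 K and 1 atm). Energetically the step comes with a reaction energy that comes to -5.4 kcal/mol from one end of the path to the other, with the products still together as one complex. The climb comes out as a 36.6 kcal/mol barrier. The blind guess of 32.0 kcal/mol for the barrier came out 4.6 kcal/mol too low. Just one starting conformer and arrangement of the partners was followed.

The charges and the Wiberg bond orders were computed with GFN2-xTB. The two changing bonds appear as C3-N8 with a bond order of 0.47 at the transition state and C3-F6 with a bond order of 0.90. The distances begin with C3-N8 measuring 1.81 Å in the transition structure. The guess of 1.80 Å for C3-N8 came out 0.01 Å too short. Beside it stands C3-N8 measuring 1.40 Å at the path's end. For the carbon-fluorine bond, the calculation gives C3-F6 measuring 1.34 Å at the reactant end, and next comes C3-F6 measuring 1.39 Å at the saddle. The guess of 1.78 Å for C3-F6 turned out 0.39 Å too long. The potential approximates ωB97M-V/def2-TZVPD. The energy of the saddle point was lowered by three tenths of a kcal/mol, to agree with DFT on related steps.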